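How far, and which way, is the barrier of this step corrected, and what margin belongs to a further step of its class? The labelled reaction is `C[C:9]#[N+:8][CH-:1][C:7](CC#N)=[CH2:4]>>C[C:9]1=[N:8][CH:1]=[C:7](CC#N)[CH2:4]1`, with a methyl group on C9 and a cyanomethyl group on C7. As drawn, from left to right, this step is a 1,5-electrocyclisation of a C-vinyl nitrile ylide. In the reactant, C9 is joined by a triple bond to N8, which carries the formal positive charge. N8 is bonded to C1, a carbon with one hydrogen and the formal negative charge. C1 is bonded to C7, and C7 is joined by a double bond to the methylene carbon C4. The new bond C9-C4 forms between the two ends of this chain. C9-N8 becomes a double bond, C7-C4 drops to a single bond, and C1-C7 rises to a double bond. The product is a neutral five-membered ring, in which C4 is a ring methylene bonded to C9. Measured from the reactant at its lowest located minimum, the two barriers share one level, B3LYP-D3(BJ)/def2-SVP in the gas phase, which also gave geometries and harmonic frequencies; in this class one molecule passes through the saddle point. A barrier with zero-point energy is the electronic barrier plus the change in the energy that vibrations retain at absolute zero. This step has an electronic barrier of 13.8 kcal/mol; with zero-point energy it stands at 13.4 kcal/mol: a correction of -0.4 kcal/mol. Over 73 counted steps of the class: a median correction of -0.5 kcal/mol, -0.6 kcal/mol to -0.3 kcal/mol for four in five; this step's correction lies inside that range. A margin of 0.2 kcal/mol around the electronic barrier less 0.5 kcal/mol took in at least four in five of these steps: keep it for a further step. Here: 13.8 kcal/mol less 0.5 kcal/mol leaves 13.3 kcal/mol, against 13.4 kcal/mol computed: 0.1 kcal/mol apart, inside the margin.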